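`C[C:2]1=[CH:9][CH:7]=[CH:8]C1.FC(F)C[CH:5]=[O:3]`

The question: what does changing the group on C2 from methyl to methoxy do to the barrier of this ring-forming addition, and what does each transition state look like?

The methyl member is drawn as `C[C:2]1=[CH:9][CH:7]=[CH:8]C1.FC(F)C[CH:5]=[O:3]>>C[C@:2]12C[C@H:8]([CH:7]=[CH:9]1)[O:3][C@H:5]2CC(F)F`. The methoxy member starts from `CO[C:2]1=[CH:9][CH:7]=[CH:8]C1` and the same aldehyde, `[O:3]=[CH:5]CC(F)F`. Each five-membered ring holds two double bonds, C2-C9 and C7-C8, joined by C9-C7. C2 carries the methyl or methoxy group, and C8 carries only hydrogen. The aldehyde carbon C5, double-bonded to O3, carries a difluoroethyl chain. Two bonds form, C2-C5 and C8-O3, and the reacting atoms make a ring of six atoms in an exo transition state. C2-C9, C7-C8 and C5-O3 each drop to a single bond, and C9-C7 rises to a double bond. The varied group sits directly on C2, an atom that gains a bond.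

The forecaster pictured the difluoroethyl chain pulling electron density from the carbonyl and making C5 a good electrophile. It reasoned that the methoxy oxygen would donate strongly through its lone pair and, mistakenly, that this would concentrate electron density at C2; such a donor in fact enriches C9 and the far end of the diene, C8. On that mistaken premise, the forecaster thought that the diene's polarisation would pair well with that of the carbonyl. A methyl group would donate only weakly, and the forecaster reasoned that its diene would be the poorer nucleophile. The forecaster expected the methoxy member to have the lower barrier, with a clear gap between the two members.

Unless something else is named, barriers are counted from the separated molecules and given in electronic energy, in the gas phase, at ωB97M-V/def2-TZVP//B3LYP-D3(BJ)/def2-SVP. The blind forecast that the methoxy member would have the lower barrier does not hold: the barrier in electronic energy above the separated molecules at ωB97M-V/def2-TZVP//B3LYP-D3(BJ)/def2-SVP in the gas phase for the methyl member, 20.1 kcal/mol, is lower than that for the methoxy member, 22.8 kcal/mol. On the size of the gap, the blind forecast of 2.5 kcal/mol for the gap by which the methoxy member would lie below the other, both barriers taken in electronic energy above the separated molecules at ωB97M-V/def2-TZVP//B3LYP-D3(BJ)/def2-SVP in the gas phase, came out 5.2 kcal/mol too large. Taken from one member to the other, the barrier in electronic energy above the separated molecules at ωB97M-V/def2-TZVP//B3LYP-D3(BJ)/def2-SVP in the gas phase of the methoxy member lies 2.7 kcal/mol above that of the methyl member.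

Now the transition states. The group sits on C2, and the bond to ask about next is C2-C5. Bond orders are Wiberg bond orders in the IAO basis, at B3LYP-D3(BJ)/def2-SVP. The two members are about the same in the mean share of their change in bond order that the two forming bonds have made and the share of its change in bond order that C2-C5 has made, all at the transition state. The other forming bond, C8-O3, stands at the opposite end of the diene from the group. For this bond, the share of its change in bond order that C8-O3 has made at the transition state of the methoxy member, 44%, is larger than that at the transition state of the methyl member, 38%. On how evenly the forming bonds change, the synchronicity at the transition state of the methoxy member, 0.92, is larger than that at the transition state of the methyl member, 0.85. As for the place on the path, the transition state is central in both members.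

At the end of the step, the reaction energy in electronic energy between the separate, relaxed molecules of the two sides at ωB97M-V/def2-TZVP//B3LYP-D3(BJ)/def2-SVP in the gas phase for the methyl member, -13.9 kcal/mol, is lower than that for the methoxy member, -10.9 kcal/mol. For the comparison of levels, the barrier in electronic energy above the separated molecules at B3LYP-D3(BJ)/def2-SVP in the gas phase for the methoxy member, 18.6 kcal/mol, is higher than that for the methyl member, 16.8 kcal/mol.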